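Here is the step as drawn: `n1c(O)c(ncc1)NS(=O)(=O)c1ccc(cc1)NC(=O)/[CH:5]=[CH:3]/c1ccc([N+](=O)[O-])s1.o1[cH:8][cH:4][cH:6][cH:1]1>>[O-][N+](=O)c1ccc(s1)[C@@H:3]1[C@H:1]2[CH:6]=[CH:4][C@H:8](O2)[C@H:5]1C(=O)Nc1ccc(cc1)S(=O)(Nc1c(nccn1)O)=O`.

The forecaster reasoned at once that the furan should be a poor diene, because reaction would cost it its ring stabilisation. The forecaster had the drawings, the bonds that change, the method and the questions, but no number.

In kind, the step is a Diels-Alder reaction.

I read the drawing myself. C5 carries the amide carbonyl. C3 carries the thiophene ring with its nitro group. C1 and C8 are the two furan carbons next to the oxygen. C3-C1 forms. C5-C8 forms. C5-C3 drops to a single bond. C6-C4 turns into a double bond. Those are the atoms I need.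

Back to the forecast. The forecaster reasoned that the two acceptors on the alkene would help the step. It thought that their conjugation with the alkene would be partly lost at the transition state. It expected a substituent on each alkene carbon to add some cost. It expected the large substrate to gain contact with the furan. From these terms the forecaster concluded with one number for the barrier.

Next, the two new bonds. The forecaster judged the nitrothienyl group a much better sink for negative charge than the amide. It expected charge from the furan to collect on C3, next to that ring. It reasoned that C5 would then be the electrophilic end. It expected C8 to attack C5 first. It thought C5-C8 would be the more advanced bond. It thought C3-C1 would be the less advanced bond, with C3 partly conjugated with its ring. It guessed a length for each bond on that reasoning.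

Structures done. Energy now.

Values are gas-phase electronic energy, counted from the isolated molecules.

The neural network potential OrbMol v2 supplied the structures and energies. The potential imitates ωB97M-V with def2-TZVPD. A small network taught on related steps at the potential's target DFT level corrected both geometries and energies.

For the climb, the calculation gives a barrier of 18.4 kcal/mol. The blind forecast of 20.0 kcal/mol for the barrier ended up 1.6 kcal/mol too high. One starting conformer stands behind the barrier.

For the whole step, I note a reaction energy that comes to -11.6 kcal/mol between the isolated, relaxed molecules of both sides.

The bonds at the transition state come next. GFN2-xTB provided charges and Wiberg bond orders.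

For the two new bonds, the transition state shows a bond order of 0.38 for C3-C1 in the transition state and a bond order of 0.36 for C5-C8. The alkene bond shows a bond order of 1.37 for C5-C3. The furan ring gives a bond order of 1.29 for C1-C6, a bond order of 1.57 for C6-C4 and a bond order of 1.30 for C4-C8.

Last, the distances. The optimised structure shows C3-C1 measuring 2.07 Å at the saddle point. The forecast of 2.38 Å for C3-C1 lay 0.31 Å too long.

The other new bond appears as C5-C8 at 2.14 Å at the transition state. The forecast of 2.08 Å for C5-C8 lay 0.06 Å too short. The guess that C5-C8 would be the more advanced bond did not hold, as C3-C1 is slightly shorter. The carbonyl group on the alkene lies under the diene (endo), and the other approach is not told here.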